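Look first at the drawing. `Cc1cc(C)n(Cc2c[cH:6][c:3]([C:1](=[O:2])[NH:4][c:7]3ccc(F)cc3C)s2)n1` Begin at the far end, with the pyrazole ring and its methyl groups. One of its ring nitrogens carries a methylene bridge, and that bridge leads to a thiophene ring, at a carbon beside the sulfur. Walk around the sulfur and you reach C3, the other carbon beside it, which holds the carbonyl carbon C1 with its oxygen O2. From C1 you step to N4, which carries H4 and, through C7, a benzene ring; that ring has a methyl group beside C7 and a fluorine across from it. There, at C1-N4, is your moving part. What kind of motion is this? What happens here is a turn around the bond from carbon to nitrogen of an N-aryl amide. What changes places as it turns? H4 and C7 trade places: H4 is on the side of O2 at the start, C7 at the end. Where do the figures come from? The origin of both energies and geometries is OrbMol v2, a neural network potential.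

A forecaster, given only the drawing and the motion, reasoned first from the ends of the step. With H4 beside O2, the aryl ring lay next to the thiophene, and the forecaster judged this the crowded form, with the rings splayed and the aryl ring turned far out of the amide plane, though an edge-to-face contact won back some attraction. The end form, with C7 beside O2, was the usual arrangement for a secondary amide, which made the step look downhill, while the methyl group beside C7 blocked full coplanarity and trimmed the usual gap. The barrier, the forecaster reasoned, came from breaking the overlap between the nitrogen lone pair and the carbonyl. That overlap already looked weakened, since the lone pair leaked into the aryl ring and the carbonyl shared electrons with the thiophene, so the climb from the stable form seemed moderate, and the higher start shortened it further. At the saddle point, the forecaster pictured C1-N4 losing its partial double character and stretching toward a single bond between a trigonal carbon and a pyramidal nitrogen.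

Now turn to the calculation. The scale is gas-phase electronic energy, from the starting form. It returns a barrier of 10.9 kcal/mol. The path began from a single starting conformer. How did the forecast do? On the barrier the forecaster gave 12.0 kcal/mol, which is 1.1 kcal/mol too high. Does the step run downhill? The step ends 1.4 kcal/mol below its start, and the same profile gives 12.3 kcal/mol for the reverse step. The guess of -3.5 kcal/mol for the end minus the start was 2.1 kcal/mol too low. What about the axis itself? At the transition state C1-N4 reads 1.45 Å; it is 1.37 Å at the start and 1.37 Å at the end. For the axis at the saddle point the guess came to 1.43 Å, 0.02 Å too short.

Now follow the turn. At the start the dihedral angle O2-C1-N4-H4 is about 0°, at the saddle point 70°, at the end about 175°. At the start the torsion O2-C1-N4-C7 is about -160°, at the transition state -60°, at the end about 0°. Picture it this way: at the saddle point both groups on N4 lean toward O2, one on each face of the carbonyl plane. What does the nitrogen do meanwhile? The angle sum at N4 reads about 340° at the transition state, against 357° at the start and 360° at the end. And the carbonyl? C1-O2 comes to 1.20 Å at the saddle, against 1.22 Å at the start and 1.22 Å at the end. What else moves? The tilt about C3-C1, counted from flat, goes from about 15° at the start to about 0° in the transition structure and to about 10° at the end, and N4-C7 turns as well on the way. Add a note on the method. The potential imitates ωB97M-V/def2-TZVPD. And a note on the path. Just one of the two ways over the top was followed.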